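The bonds to be made and broken can be read from the labels: `CO[C@H:7]1[C:1](=O)[CH:6]=[C:4]1Cc1ccccc1>>CO/[CH:7]=[C:4](/Cc1ccccc1)[CH:6]=[C:1]=O`. One bond breaks, C1-C7, and no new sigma bond forms anywhere. C1-C6 rises to a double bond. C4-C7 rises to a double bond. C6-C4 drops to a single bond. That is the whole list of changes, and every change sits on the carbons of the ring.

The starting material is a cyclobutenone, a four-membered ring of C1, C6, C4 and C7. C1 is the carbonyl carbon. C6 bears one hydrogen and is double-bonded to C4, and C4 carries the benzyl group. C7 is the saturated carbon of the ring, with one hydrogen and the methoxy group, and it is the one stereocentre in the molecule.

With C1-C7 broken, the ring is open, and the same four carbons stand in a chain running C7, C4, C6, C1. C1 carries two double bonds, one to oxygen and one to C6, and that makes the product a ketene. C7 is now an alkene carbon holding its hydrogen and its methoxy group, so the stereocentre is lost. As drawn, the methoxy group and the benzyl group stand trans across C4-C7, and the methoxy group stands cis to C6.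

Reactant and product are isomers: nothing is added and nothing leaves. The methoxy oxygen, the benzyl methylene and the phenyl ring keep all their bonds, and the carbonyl oxygen stays on C1. Neither side bears a formal charge. How high is the barrier to opening this ring?

Each number in a solvent rests on single points at the gas-phase geometries, in electronic energy at B3LYP-D3(BJ)/def2-SVP, and is set against the gas phase; the barrier is counted from the minimum at the reactant end of the path; up to 0.5 kcal/mol counts as about the same. The calculation gives this ring opening a barrier of 33.2 kcal/mol in the gas phase. For acetonitrile, the conductor-like model raises the barrier by 1.9 kcal/mol; SMD raises it by 2.4 kcal/mol. For toluene, the conductor-like model raises the barrier by 1.0 kcal/mol; SMD raises it by 1.6 kcal/mol. Of the two solvents in the conductor-like model, acetonitrile gives the higher barrier, by 0.9 kcal/mol. The charges are IAO charges. The labelled atoms are the carbons C1, C4, C6 and C7 of the drawn ring, where C1-C7 breaks, C1-C6 and C4-C7 rise to double bonds and C6-C4 drops to a single bond. Signs aside, the labelled atoms bear 0.12 e more charge at the transition state than at the reactant end of the path. In every 100 of the 2,962 steps computed alike whose labelled atoms bear over 0.10 e more charge, signs aside, at the transition state, acetonitrile in the conductor-like model lowers the barrier in 71, raises it in 9 and leaves it about the same in 20: this step belongs to the 9 with the higher barrier; in SMD acetonitrile raises this step's barrier.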